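`CC(C)/[CH:8]=[S+:2]/[O-:4].C1CC1[CH:6]=[CH2:3]>>CC(C)[C@H:8]1[S:2][O:4][C@H:6](C2CC2)[CH2:3]1`

`CC(C)/[CH:8]=[S+:2]/[O-:4].Clc1cccc([CH:6]=[CH2:3])c1>>CC(C)[C@H:8]1[S:2][O:4][C@H:6](c2cccc(Cl)c2)[CH2:3]1`

Each of the two reactions drawn here, read from left to right, is a 1,3-dipolar cycloaddition of a sulfine (a thiocarbonyl oxide) to an alkene.

The single change between the two structures is the group on C6: the cyclopropyl member has a three-membered carbon ring there, and the 3-chlorophenyl member has a benzene ring with chlorine meta to the point of attachment. The sulfine partner is identical in both. Its C8 carries one hydrogen and an isopropyl group and is double-bonded to S2. S2 has a formal positive charge and is bonded to O4, which has a formal negative charge. In each alkene partner, C3 is the terminal methylene end and C6 is the other alkene carbon, carrying one hydrogen and the varied group.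

Same bond changes in both members: two bonds form, C8-C3 and O4-C6. C8-S2 drops to a single bond, and C3-C6 drops to a single bond. No bond breaks, and no atom leaves. The varied group sits directly on C6, an atom that gains a bond.

Each product is a saturated five-membered ring. Going round it: S2, O4, C6, C3, C8, and back to S2. The formal charges are gone. The isopropyl group stays on C8 and the varied group stays on C6, so C3 is the ring methylene between those two substituted carbons. Both C8 and C6 are drawn as stereocentres. The cyclopropyl ring and the chlorinated benzene ring come through intact.

The zero of both barriers is the separated molecules; no lower barrier is named where the two lie within 1.0 kcal/mol; every barrier below is an electronic energy in the gas phase; both levels use one set of geometries, optimised at B3LYP-D3(BJ)/def2-SVP.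

At B3LYP/def2-SVP the calculation gives 16.3 kcal/mol for the cyclopropyl member and 15.4 kcal/mol for the 3-chlorophenyl member; at 0.9 kcal/mol apart the two are too close to call.

The cyclopropyl member comes to a barrier of 7.7 kcal/mol at B3LYP-D3(BJ)/def2-SVP, the 3-chlorophenyl member to one of 5.9 kcal/mol: the two lie 1.8 kcal/mol apart, and the 3-chlorophenyl member has the lower barrier.

The change from B3LYP/def2-SVP to B3LYP-D3(BJ)/def2-SVP moves the cyclopropyl member's barrier by -8.6 kcal/mol and the 3-chlorophenyl member's by -9.5 kcal/mol; with its sign, as the 3-chlorophenyl member's barrier less the cyclopropyl member's, the gap reads -0.9 kcal/mol and then -1.8 kcal/mol: a move of 0.9 kcal/mol.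

Taking the counted pairs of the class together, 436 pairs of 356 reactions, the sizes of the moves have these medians: 10.2 kcal/mol for a barrier, 0.6 kcal/mol for a gap; for eight of ten gaps the move is 1.1 kcal/mol or less; among the 280 pairs with a called gap at B3LYP/def2-SVP the order is the same at B3LYP-D3(BJ)/def2-SVP for 250, the other way round for none and too close to call for 30; the count takes in this pair too.

Turning to a further pair of the class, carry the gap over from B3LYP/def2-SVP to B3LYP-D3(BJ)/def2-SVP unchanged and allow 1.1 kcal/mol, which covers eight cases of ten; against a gap's 0.6 kcal/mol, a barrier's own median move is 10.2 kcal/mol: twice as much or more; these numbers are on the change of level alone, not on how true either level is.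

Here the gap moves by 0.9 kcal/mol, which is within the allowance of 1.1 kcal/mol; at B3LYP/def2-SVP the two are too close to call; at B3LYP-D3(BJ)/def2-SVP the 3-chlorophenyl member has the lower barrier.

How often such an estimate holds was counted on some computed cases of the class; for further cases it may hold less often.

The members are compared by their exo transition states, and the endo ones are left out. The def2-SVP basis is too small for the bonds of oxidised sulfur. Outside that comparison, on the same geometries, the more reliable ωB97M-V/def2-TZVP gives barriers of 18.8 kcal/mol for the cyclopropyl member and 17.5 kcal/mol for the 3-chlorophenyl member.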